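The forecaster had before it two drawn molecules, the list of bonds that change, and the method by which the answer was to be obtained; it had no energy, no distance and no bond order from the calculation. What the drawings show is this: partner A is `N#C[C:5]#[N+:3][O-:2]`, which bears O2, N3 and C5, and partner B is `CC[C:8]#[C:4]C(=O)OC`, which bears C4 and C8. In partner A a cyano group stands on C5, and O2 bears the formal negative charge next to the positively charged N3. In partner B the ester group stands on C4 and the ethyl group on C8. The new bonds C5-C4 and O2-C8 close a ring, and the product `CCc1onc(C#N)c1C(=O)OC` is a five-membered heterocycle that keeps all three substituents.

From this the forecaster reasoned toward a barrier. It reasoned that the new bonds would be made in the same motion that loosens the old pi bonds, which should keep the climb small. The cyano group on C5 was thought to lower the empty orbital of partner A, so that this partner should react readily with alkynes. The forecaster argued that the ester group leaves partner B short of electrons as well, so that the two would not be ideally matched. It therefore expected a barrier somewhat below that of an ordinary addition of this type, but not lower still.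

On geometry, the forecaster reasoned that the carbon-carbon contact should be the shorter of the two. It thought that a filled orbital of partner A, heavy on O2, would reach toward C8 and so pull the oxygen-carbon contact in. The two distances were accordingly expected to lie close to one another. Finally, the forecaster judged that the step would release much energy, and it inferred that the transition state should lie on the reactant side.

Turning to the optimised saddle point, the reacting atoms form a ring of five, and the structure has a single imaginary frequency of 404i cm-1. In it the carbon-carbon contact appears as C5-C4 measuring 2.25 Å at the transition state. The forecast of 2.20 Å for C5-C4 came out 0.05 Å too short, which counts as a hit. The other contact appears as O2-C8 measuring 2.36 Å; for this distance, the forecast of 2.26 Å for O2-C8 came out 0.10 Å too short, which counts as a hit.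

How far the bonding has come is a separate question, and it needs a definition: by bond order is meant the Wiberg bond order in the IAO basis, by charge the IAO charge, at B3LYP-D3(BJ)/def2-SVP. By that measure C5-C4 stands at 20% of its change in bond order at the transition state, and O2-C8 stands at 15% of its change in bond order. The calculation further indicates that on average the two forming bonds stand at 18% of their change in bond order. As to where the saddle point lies along the path, the blind forecast that the transition state would be early holds: the transition state is early.

The energies remain. Throughout, energies are given in electronic energy at ωB97M-V/def2-TZVP//B3LYP-D3(BJ)/def2-SVP in the gas phase, unless something else is named, and a barrier is counted from the separated molecules. For the overall change the computed value is a reaction energy of -93.1 kcal/mol in electronic energy between the separate, relaxed molecules of the two sides at ωB97M-V/def2-TZVP//B3LYP-D3(BJ)/def2-SVP in the gas phase. A decomposition is available at the level of the geometry: the 18.0 kcal/mol of electronic energy to distort partner A, the 6.6 kcal/mol of electronic energy to distort partner B and the electronic interaction energy of -15.6 kcal/mol between them add up to the barrier of 9.0 kcal/mol in electronic energy above the separated molecules at B3LYP-D3(BJ)/def2-SVP in the gas phase. With the refined energies the calculation finds a 12.0 kcal/mol barrier in electronic energy above the separated molecules at ωB97M-V/def2-TZVP//B3LYP-D3(BJ)/def2-SVP in the gas phase. On the height of the climb, the blind forecast of 11.0 kcal/mol for the barrier in electronic energy above the separated molecules at ωB97M-V/def2-TZVP//B3LYP-D3(BJ)/def2-SVP in the gas phase came out 1.0 kcal/mol too low, which counts as a hit.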